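In the reactant `CC(=O)OCC[C:6](C)([CH3:3])[S@@:1](C)=[O:9]`, the sulfur S1 carries a methyl group and the oxygen O9, and it is bonded to C6. C6 bears S1, two methyl groups, one of them C3, and a two-carbon chain that ends at the oxygen of an ester group. H3 sits on C3. The step is drawn as `CC(=O)OCC[C:6](C)([CH3:3])[S@@:1](C)=[O:9]>>CC(=O)OCC[C:6](C)=[CH2:3].C[S:1][OH:9]`. The step drawn here, read from left to right, is a sulfoxide syn elimination. One bond forms and two break: H3-O9 forms, while H3-C3 and C6-S1 break. C3-C6 rises to a double bond, and S1-O9 drops to a single bond. The products are the alkene `[CH2:3]=[C:6](C)CCOC(C)=O` and `C[S:1][OH:9]`, which holds S1, O9 and H3.

The forecaster reasoned that the C6-S1 bond would already be weakened at a fully substituted carbon. The forecaster reasoned that the alkyl groups on C6 would stabilise positive character developing there as that bond stretched. The forecaster argued that H3 would get no extra help from an unactivated methyl group. The forecaster judged the ester group to be too remote to take part. The forecaster concluded that C6-S1 would be further along than H3-O9 at the transition state. The forecaster pictured a substantially stretched C6-S1 distance there and a partly formed H3-O9 bond. The forecaster assumed that the electrons would flow around in one concerted motion without ions or radicals. The forecaster judged that the gas phase would push the free-energy barrier slightly upward with no solvent to stabilise a polar transition state.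

Now the transition state. The optimised structure of the saddle point has lengths of 1.30 Å for H3-O9 and 1.31 Å for H3-C3 and 2.51 Å for C6-S1 at the transition state. For the two breaking bonds, the reference is H3-C3 at 1.10 Å at the reactant end of the path and C6-S1 at 1.91 Å. The forming bond ends as H3-O9 at 0.98 Å at the product end of the path. As to the oxygen-hydrogen distance, the blind forecast of 1.38 Å for H3-O9 at the transition state is 0.08 Å longer than the calculated value and counts as a hit. The forecast of 2.40 Å for C6-S1 is 0.11 Å shorter than the calculated value and counts as a hit. The four atoms H3, C3, C6 and S1 show an angle H3-C3-C6-S1 of -6° at the transition state.

For the next question, bond orders are Wiberg bond orders in the IAO basis and charges are IAO charges, at B3LYP-D3(BJ)/def2-SVP. How far has each bond come? H3-O9 stands at 47% of its change in bond order at the transition state, and H3-C3 stands at 48% of its change in bond order. C6-S1 stands at 56% of its change in bond order, and on average the three forming and breaking bonds stand at 50% of their change in bond order. The blind forecast that C6-S1 would be further along than H3-O9 at the transition state has the numbers leaning in its favour: they put C6-S1 ahead, though not by enough on every measure for a firm call. H3-C3 and H3-O9 are about equally far along at the transition state, and along the path H3-C3 and H3-O9 change together. The bond order of C6-S1 at the transition state, 0.35, is smaller than that of H3-C3, 0.50. Between the two carbons of the new alkene, the saddle point has a C3-C6 bond order of 1.34 at the transition state. Along the path the bonds change in one stage, and the saddle point is central. For the path as a whole, the calculation assigns a synchronicity of 0.94 at the transition state.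

How high is the step? The setting, unless another is named: free energy (harmonic, 1 atm), ωB97M-V/def2-TZVP//B3LYP-D3(BJ)/def2-SVP, the gas phase, with a barrier measured from the minimum at the reactant end of the path. The climb to the saddle point comes to a 29.3 kcal/mol barrier in free energy (harmonic, 1 atm) above the minimum at the reactant end of the path at ωB97M-V/def2-TZVP//B3LYP-D3(BJ)/def2-SVP in the gas phase. The blind forecast of 27.0 kcal/mol for the barrier in free energy (harmonic, 1 atm) above the minimum at the reactant end of the path at ωB97M-V/def2-TZVP//B3LYP-D3(BJ)/def2-SVP in the gas phase lies 2.3 kcal/mol under the calculated value. The path ends with a reaction energy that comes to 4.4 kcal/mol in free energy (harmonic, 1 atm) between the minima at the two ends of the path at ωB97M-V/def2-TZVP//B3LYP-D3(BJ)/def2-SVP in the gas phase.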